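Let us start with what the drawing shows. The first molecule, `C=[C:4]=[NH:5]`, is a cumulated chain: a terminal methylene end, the central carbon C4, and the nitrogen N5, which carries one hydrogen. The second, `[H]/N=[c:6]1/o[c:1]1=O`, is a ring of three atoms, C1, C6 and an oxygen that bridges them. C1 bears an exocyclic carbonyl oxygen, C6 an exocyclic imine nitrogen with its own hydrogen.

Now we look at the product, `[H]/N=[C:6]1/O[C:1](=O)[NH:5][C:4]1=C`. C6-C4 is a new bond, N5-C1 is a new bond, and C1-C6 breaks. The pair C4 and N5 is thus inserted between the two ring carbons, and the three-membered ring becomes a five-membered one. N5-C4 drops to a single bond, while the methylene end stays doubly bonded to C4, outside the new ring. At the saddle point the reacting atoms C1, C6, C4 and N5 form a ring of four atoms.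

Before any energy goes on the board we fix the convention: the level is B3LYP-D3(BJ)/def2-SVP in the gas phase and the energies are given in electronic energy, unless something else is named; a barrier is counted from the separated molecules. All stationary points on this step come from that optimisation, and each other level is a single point on them.

How high is the barrier, and how far does the number differ when we change the level? We take the shifts one at a time. We begin with the same functional name with its correction term left off: set against B3LYP-D3(BJ)/def2-SVP, B3LYP/def2-SVP//B3LYP-D3(BJ)/def2-SVP raises the barrier, counted from the separated molecules, by 4.1 kcal/mol, both in electronic energy in the gas phase. Next on the board, set against B3LYP-D3(BJ)/def2-SVP, M06-2X/def2-TZVP//B3LYP-D3(BJ)/def2-SVP raises the barrier, counted from the separated molecules, by 5.9 kcal/mol, both in electronic energy in the gas phase. For the remaining level, set against B3LYP-D3(BJ)/def2-SVP, ωB97M-V/def2-TZVP//B3LYP-D3(BJ)/def2-SVP raises the barrier, counted from the separated molecules, by 6.4 kcal/mol, both in electronic energy in the gas phase.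

With the shifts written down, we put the barriers themselves beside them, in the same order: the barrier in electronic energy above the separated molecules in the gas phase, always with the saddle point and the minima on both sides as optimised at B3LYP-D3(BJ)/def2-SVP, comes to 34.6 kcal/mol at B3LYP-D3(BJ)/def2-SVP, 38.7 kcal/mol at B3LYP/def2-SVP, 40.5 kcal/mol at M06-2X/def2-TZVP and 40.9 kcal/mol at ωB97M-V/def2-TZVP.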